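How high is the barrier of the step `C[C:6](C)=[C:5](N)/[C:8](N)=[CH:4]\C>>C[C:6]1(C)[C:5](N)=[C:8](N)[CH:4]1C`, and how far does the number differ between the levels of theory applied to it?

The bonds change in a ring of four atoms at the saddle point: C6, C5, C8 and C4. In the reactant, C6 carries two methyl groups and stands double-bonded to C5. C5 and C8 each carry an amino group and are joined by a single bond, and C8 stands double-bonded to C4, which carries one methyl group and one hydrogen. Reading across to the product, C6-C4 is the new bond that closes the ring, C5-C6 drops to a single bond, C8-C4 drops to a single bond, and C5-C8 rises to a double bond.

The saddle point and the minima on both sides were optimised at B3LYP-D3(BJ)/def2-SVP; every other level here is a single point on those geometries. Three things are open. What barrier and reaction energy belong to the level of the geometries? What do the other levels give for them? And what part does the dispersion term play?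

Energies are given in electronic energy at B3LYP-D3(BJ)/def2-SVP in the gas phase, unless something else is named, and a barrier is counted from the minimum at the reactant end of the path. For this ring closure the calculation gives a barrier in electronic energy above the minimum at the reactant end of the path at B3LYP-D3(BJ)/def2-SVP in the gas phase that comes to 43.0 kcal/mol. The two ends of the path are separated by a reaction energy in electronic energy between the minima at the two ends of the path at B3LYP-D3(BJ)/def2-SVP in the gas phase that comes to 8.5 kcal/mol.

The next level keeps the basis set and leaves out the dispersion term. The ring closure then comes out with a barrier in electronic energy above the minimum at the reactant end of the path at B3LYP/def2-SVP//B3LYP-D3(BJ)/def2-SVP in the gas phase that comes to 43.4 kcal/mol. Its two ends are separated by a reaction energy in electronic energy between the minima at the two ends of the path at B3LYP/def2-SVP//B3LYP-D3(BJ)/def2-SVP in the gas phase that comes to 8.1 kcal/mol.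

What part does the dispersion term play in the barrier? At B3LYP-D3(BJ)/def2-SVP, in electronic energy, the D3(BJ) dispersion term moves the barrier, counted from the minimum at the reactant end of the path, by 0.4 kcal/mol, which counts as about the same.

The remaining level changes functional and basis set at once. On the same saddle point and minima, the calculation arrives at a barrier in electronic energy above the minimum at the reactant end of the path at ωB97M-V/def2-TZVP//B3LYP-D3(BJ)/def2-SVP in the gas phase that comes to 45.1 kcal/mol. For the two ends of the path there is a reaction energy in electronic energy between the minima at the two ends of the path at ωB97M-V/def2-TZVP//B3LYP-D3(BJ)/def2-SVP in the gas phase that comes to 5.4 kcal/mol. Going from B3LYP-D3(BJ)/def2-SVP to ωB97M-V/def2-TZVP//B3LYP-D3(BJ)/def2-SVP, in electronic energy in the gas phase, raises the barrier, counted from the minimum at the reactant end of the path, by 2.1 kcal/mol.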